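The bonds to be made and broken in `C[S@@:6](=[N:9]S(=O)(=O)c1ccoc1)[C:1](C)(C)[CH3:8]>>C[S:6][NH:9]S(=O)(=O)c1ccoc1.C[C:1](C)=[CH2:8]` are three: H8-N9 forms, while H8-C8 and C1-S6 break.

As drawn, from left to right, this step is a syn elimination of a sulfilimine over five centres, the nitrogen taking the beta hydrogen, giving an alkene and a sulfenamide.

What goes in? One molecule, `C[S@@:6](=[N:9]S(=O)(=O)c1ccoc1)[C:1](C)(C)[CH3:8]`, with no formal charge on any atom as drawn. Its sulfur S6 is drawn as a stereocentre and carries three groups: a methyl group, the tert-butyl group through its central carbon C1, and N9 through a double bond.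

What sits at the nitrogen? N9 carries a sulfonyl group, and the sulfonyl sulfur is bonded to a carbon of a furan ring, a five-membered ring with one oxygen.

Where does the hydrogen come from? C1 carries three methyl groups, and C8 is the carbon of one of them. H8 is one of the three hydrogens on C8. Read along the bonds, N9, S6, C1, C8 and H8 form an unbroken chain.

What comes out? Two molecules. C8-C1 rises to a double bond in `[CH2:8]=[C:1](C)C`, an alkene with a methylene end at C8 and two methyl groups on C1. The other product is `C[S:6][NH:9]S(=O)(=O)c1ccoc1`: here the sulfur-nitrogen bond is drawn single, S6 carries only its methyl group and N9, and N9 now bears the former H8.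

Geometries from B3LYP-D3(BJ)/def2-SVP; on them electronic energies in the gas phase, barriers from the reactant at its lowest located minimum.

This step's barrier reads 17.7 kcal/mol at B3LYP-D3(BJ)/def2-SVP and 31.0 kcal/mol at ωB97M-V/def2-TZVP, a move by +13.3 kcal/mol.

In its class the 95 steps computed alike have a median move of +11.3 kcal/mol; the middle eight tenths reach from +9.9 kcal/mol to +12.2 kcal/mol: this step lies over the upper end of that span.

On a next step computed alike the B3LYP-D3(BJ)/def2-SVP barrier and the class's median together estimate the barrier that ωB97M-V/def2-TZVP would give, allowance 1.4 kcal/mol: of the steps counted, eight of ten or more bear that out.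

Left as it stands, this step's 17.7 kcal/mol at B3LYP-D3(BJ)/def2-SVP lies 13.3 kcal/mol from its barrier at ωB97M-V/def2-TZVP; adding the median gives 29.0 kcal/mol and leaves 2.0 kcal/mol: outside the allowance.

This step is itself among the 95 steps counted.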